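What sits on the reacting atoms of this step, which bonds change between them, and what does the calculation give for the barrier?

Let us begin with the groups on the reacting atoms, in the reaction as drawn: `CC(=O)[N-:9]/[N+:3](C)=[N:4]/C.[CH:5]#[CH:2]>>CC(=O)[N:9]1[N:3](C)[N:4](C)[CH:5]=[CH:2]1`. The step drawn here, read from left to right, is a 1,3-dipolar cycloaddition of an azimine to an alkyne.

Take the azimine along its chain of three nitrogens, N9, N3 and N4. N9 is one end of the chain: it bears an acetyl group and carries the formal negative charge. N3 is the middle atom: it bears a methyl group and carries the formal positive charge. N4 is the other end: it bears a methyl group of its own and is joined to N3 by a double bond, while N9 is joined to N3 by a single bond. In the alkyne, C5 and C2 are linked by a triple bond, and each bears one hydrogen and no other group.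

The two ends of the chain are the atoms that meet the alkyne carbons. N4 meets C5, and the new bond N4-C5 forms. N9 meets C2, and the new bond N9-C2 forms. Two bonds form in this step, and none breaks. N4-N3 drops to a single bond, and C5-C2 goes from a triple bond to a double bond.

What is new in the product is a five-membered ring, closed by those two bonds, with its three nitrogens in a row and its two carbons joined by the double bond; it carries no formal charge. The acetyl group stays on N9, the methyl groups stay on N3 and N4, and C5 and C2 each keep their hydrogen.

Barriers from the separated molecules, in electronic energy, in the gas phase, on geometries optimised at B3LYP-D3(BJ)/def2-SVP. +4.4 kcal/mol: by so much this step's barrier moves from B3LYP-D3(BJ)/def2-SVP, 8.0 kcal/mol, to B3LYP-D3(BJ)/def2-TZVP, 12.4 kcal/mol. Over 255 steps of the class, computed alike, that change has a median of +5.2 kcal/mol; its middle eight tenths run from +3.7 kcal/mol to +6.3 kcal/mol: this step lies inside that span. The barrier at B3LYP-D3(BJ)/def2-SVP with the class's median added came within 1.5 kcal/mol of the barrier at B3LYP-D3(BJ)/def2-TZVP in eight of ten or more of these steps: allow for as much on a next step of the class. Tried on this step: 13.2 kcal/mol expected, 12.4 kcal/mol found at B3LYP-D3(BJ)/def2-TZVP: off by 0.8 kcal/mol, inside the allowance.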